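`Br[C:4]1=[CH:9][CH:5]=[CH:1][C@H:7]1[SiH3:2]>>Br[C@@:4]1([SiH3:2])[CH:7]=[CH:1][CH:5]=[CH:9]1`

`CO[C:4]1=[CH:9][CH:5]=[CH:1][C@@H:7]1[SiH3:2]>>CO[C@@:4]1([SiH3:2])[CH:9]=[CH:5][CH:1]=[CH:7]1`

The two reactions drawn here belong to one class: read from left to right, each is a [1,5]-sigmatropic shift of a silyl group around a cyclopentadiene ring.

One change separates the two structures: the bromo member has a bromine atom on C4, and the methoxy member has a methoxy group there. The rest of the two drawings is the same. Each reactant is a cyclopentadiene whose saturated ring carbon, C7, holds a hydrogen and the silyl group. C4 is a direct ring neighbour of C7, and the ring double bonds are drawn at C4-C9 and C5-C1. In both members, the Si2-C7 bond breaks and the Si2-C4 bond forms. C7-C1 and C9-C5 each rise to a double bond, while C4-C9 and C5-C1 each drop to a single bond. So the changed group sits directly on an atom that gains a bond, next to the atom that loses one. Each product is again a cyclopentadiene, now with C4 as its saturated ring carbon, carrying both the silyl group and the changed group. C7 keeps its hydrogen and is now part of a ring double bond.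

The zero of both barriers is the reactant at its lowest located minimum; every barrier below is an electronic energy in the gas phase; the energies at both levels rest on the geometries optimised at B3LYP-D3(BJ)/def2-SVP; which barrier is the lower is said only for gaps over 1.0 kcal/mol. The bromo member comes to a barrier of 17.6 kcal/mol at B3LYP-D3(BJ)/def2-SVP, the methoxy member to one of 20.9 kcal/mol: the two lie 3.3 kcal/mol apart, and the bromo member has the lower barrier. The bromo member's barrier stands at 15.8 kcal/mol and the methoxy member's at 19.3 kcal/mol at ωB97M-V/def2-TZVP: the bromo member has the lower barrier, by 3.5 kcal/mol. Going from B3LYP-D3(BJ)/def2-SVP to ωB97M-V/def2-TZVP, the barrier of the bromo member moves by -1.8 kcal/mol, that of the methoxy member by -1.6 kcal/mol; with its sign, as the methoxy member's barrier less the bromo member's, the gap reads +3.3 kcal/mol and then +3.5 kcal/mol: a move of 0.2 kcal/mol. For the 132 pairs counted in this class, which 107 reactions make up, a barrier's move has a median size of 1.8 kcal/mol, a gap's move one of 0.6 kcal/mol, and eight of ten gaps move by no more than 1.0 kcal/mol; the order that is called at B3LYP-D3(BJ)/def2-SVP, in 98 pairs, stands at ωB97M-V/def2-TZVP in 96, is turned round in none and is too close to call in 2; this pair is among those counted. Should a further pair of this class come up, the gap at ωB97M-V/def2-TZVP is estimated as the gap at B3LYP-D3(BJ)/def2-SVP, plus or minus 1.0 kcal/mol in eight cases of ten; a single barrier is another matter: its median move, 1.8 kcal/mol, is at least twice the gap's, 0.6 kcal/mol; these numbers leave aside how near either level comes to the truth. With 0.2 kcal/mol, the move of this pair's gap lies within the allowance of 1.0 kcal/mol; the pair's order holds: the bromo member has the lower barrier at B3LYP-D3(BJ)/def2-SVP and at ωB97M-V/def2-TZVP.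

How often such an estimate holds was counted on some computed cases of the class; for further cases it may hold less often.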